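On the reacting atoms of `COc1cccc([C@H:7]([CH:8]=[CH2:4])[O:6][C:9](C(Cl)(Cl)Cl)=[NH:5])c1>>COc1cccc(/[CH:7]=[CH:8]\[CH2:4][NH:5][C:9](C(Cl)(Cl)Cl)=[O:6])c1` the drawn groups are these: C7 bears a hydrogen, an aryl ring with a methoxy group meta to C7, the vinyl carbon C8 and the oxygen O6, and C9 bears a trichloromethyl group. As drawn, from left to right, this step is a [3,3]-sigmatropic rearrangement of an allylic imidate to an amide (the Overman type).

In the reactant, O6 links C7 to C9, and C9 is joined to the imine nitrogen N5 by a double bond; N5 carries one hydrogen. C8 carries one hydrogen and is doubly bonded to C4, the terminal methylene carbon. C7 is the one stereocentre of the reactant, and the product as drawn has none. The six reacting atoms run as a chain, N5, C9, O6, C7, C8, C4, whose two ends, N5 and C4, are unbonded in the reactant.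

One bond forms and one breaks: N5-C4 forms, joining the two ends of that chain, and O6-C7 breaks. Four further bonds change order as drawn: C9-O6 rises to a double bond, N5-C9 drops to a single bond, C7-C8 rises to a double bond and C8-C4 drops to a single bond. At the saddle point these six atoms form a ring, a chair.

New in the product are an amide linkage and a double bond between C7 and C8. C9 now bears the carbonyl oxygen O6, the trichloromethyl group and N5, and N5 bears its hydrogen and the methylene carbon C4. The aryl ring on C7 and the carbon C4 on C8 stand cis as drawn.

Barriers from the reactant at its lowest located minimum, in electronic energy, in the gas phase, on geometries optimised at B3LYP-D3(BJ)/def2-SVP. At B3LYP-D3(BJ)/def2-SVP this step's barrier is 29.3 kcal/mol, at B3LYP-D3(BJ)/def2-TZVP 27.9 kcal/mol: a move by -1.4 kcal/mol. For that change the class's median is -1.3 kcal/mol over 122 steps computed alike; eight of ten lie between -2.5 kcal/mol and -0.2 kcal/mol; this step lies inside that span. What to allow for on a next step of this class computed alike: 1.2 kcal/mol around the barrier at B3LYP-D3(BJ)/def2-SVP with the class's median added, as in eight of ten or more of these steps. For this step the sum is 28.0 kcal/mol and the barrier at B3LYP-D3(BJ)/def2-TZVP 27.9 kcal/mol: 0.1 kcal/mol apart, within the allowance; with nothing added the two barriers lie 1.4 kcal/mol apart; this step is itself among the 122 steps counted. On the same geometries the more reliable ωB97M-V/def2-TZVP gives this step a barrier of 36.4 kcal/mol.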